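`CC[N:5]=[N+:1]=[N-:8].C[C:4](C)=[CH:3][N+](=O)[O-]>>CC[N:5]1[N:1]=[N:8][C:4](C)(C)[C@@H:3]1[N+](=O)[O-]`

`COC[N:5]=[N+:1]=[N-:8].C[C:4](C)=[CH:3][N+](=O)[O-]>>COC[N:5]1[N:1]=[N:8][C:4](C)(C)[C@H:3]1[N+](=O)[O-]`

Each of the two reactions drawn here, read from left to right, is a 1,3-dipolar cycloaddition of an azide to an alkene.

The ethyl member and the methoxymethyl member use the same alkene and the same azide chain of three nitrogens, N5, N1 and N8. The alkene has a double bond between C3 and C4; C3 carries one hydrogen and a nitro group, and C4 carries two methyl groups. In the azide, N5 carries the substituent, N1 sits in the middle with the formal plus charge, and N8 is the free end with the formal minus charge. Two bonds form: N5-C3 and N8-C4. No bond breaks outright. C3-C4 drops to a single bond, and N5-N1 drops to a single bond. The one change sits on N5, an atom that takes on a new bond. The ethyl member has an ethyl group there, the methoxymethyl member a methoxymethyl group. In both, the atom attached to N5 is a methylene carbon; in the ethyl member that carbon carries a methyl group, and in the methoxymethyl member it carries a methoxy oxygen. Each product is a five-membered ring of N5, N1, N8, C4 and C3, a triazoline, with a double bond between N1 and N8. The nitro group stays on C3, the two methyl groups stay on C4, and the ethyl or methoxymethyl group stays on N5.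

The two barriers have one kind of zero: the separated molecules; the barriers are told in electronic energy, in the gas phase; both levels are asked on one set of geometries, optimised at B3LYP-D3(BJ)/def2-SVP; which barrier is the lower is said only for gaps over 1.0 kcal/mol.

For the ethyl member the barrier at M06-2X/def2-TZVP is 22.0 kcal/mol, for the methoxymethyl member it is 24.0 kcal/mol; the ethyl member's is the lower by 2.0 kcal/mol.

The barriers at ωB97M-V/def2-TZVP are 19.7 kcal/mol for the ethyl member and 21.6 kcal/mol for the methoxymethyl member, a gap of 1.9 kcal/mol with the ethyl member as the lower.

The ethyl member's barrier moves by -2.3 kcal/mol from M06-2X/def2-TZVP to ωB97M-V/def2-TZVP, the methoxymethyl member's by -2.4 kcal/mol; the gap, the methoxymethyl member's barrier less the ethyl member's, goes from +2.0 kcal/mol to +1.9 kcal/mol: a move of 0.1 kcal/mol.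

For the 490 pairs counted in this class, which 505 reactions make up, barriers move by 2.3 kcal/mol in the median, gaps by 0.2 kcal/mol, each taken without its sign; in eight of ten pairs the gap moves by 0.4 kcal/mol at most; the order that is called at M06-2X/def2-TZVP, in 271 pairs, stands at ωB97M-V/def2-TZVP in 256, is turned round in none and is too close to call in 15; this pair is one of those counted.

As for a further pair of this class, the gap at ωB97M-V/def2-TZVP is estimated as the gap at M06-2X/def2-TZVP, plus or minus 0.4 kcal/mol in eight cases of ten; against a gap's 0.2 kcal/mol, a barrier's own median move is 2.3 kcal/mol: twice as much or more; what is counted is how the change of level carries through a pair, not the error of either level.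

With 0.1 kcal/mol, the move of this pair's gap lies within the 0.4 kcal/mol that eight of ten keep; the ethyl member has the lower barrier at M06-2X/def2-TZVP and at ωB97M-V/def2-TZVP alike: the order holds.

How often such an estimate holds was counted on some computed cases of the class; for further cases it may hold less often.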